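What is certain before any energy enters? The drawing: `C[S@H+:3][Si-:8](c1ccccc1)c1ccccc1>>C[S:3][SiH:8](c1ccccc1)c1ccccc1`. On the left, S3 bears a methyl group and H3 and carries the formal positive charge. Its neighbour Si8 bears two phenyl groups and carries the formal negative charge. On the right, both formal charges are gone: S3 keeps its methyl group, and Si8 holds the two phenyl groups and the former H3. S3 and Si8 are bonded on both sides of the drawing. Two bonds must change in the same step: Si8-H3 forms and S3-H3 breaks.

As drawn, from left to right, this step is a shift of a hydrogen from sulfur to silicon in the Lewis adduct of a silylene with a single thiol molecule, the second half of the insertion into the S-H bond, computed in the gas phase.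

The drawing says nothing about the height of the pass between these two minima, so that has to come from a calculation. The saddle point and the minima on both sides were optimised at B3LYP-D3(BJ)/def2-SVP, and the other two levels are single points on those structures. A sceptic then has three things to ask. What does a change of level do to the barrier? How high is the barrier at each level? What reaction energy stands beside it at each level?

The setting, unless another is named: electronic energy, B3LYP-D3(BJ)/def2-SVP, the gas phase, with a barrier measured from the reactant at its lowest located minimum.

Take the shift ahead of any height: what happens on leaving the geometry's own level for the name closest to it? In electronic energy in the gas phase, the change from B3LYP-D3(BJ)/def2-SVP to B3LYP/def2-SVP//B3LYP-D3(BJ)/def2-SVP lowers the barrier, counted from the reactant at its lowest located minimum, by 2.2 kcal/mol.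

And the barriers themselves, beginning from the geometry's own level and taking the names in that same order? Keeping the structures of the saddle point and of the minima on both sides as B3LYP-D3(BJ)/def2-SVP gave them, the barrier in electronic energy above the reactant at its lowest located minimum in the gas phase is 13.2 kcal/mol at B3LYP-D3(BJ)/def2-SVP, 11.0 kcal/mol at B3LYP/def2-SVP and 12.2 kcal/mol at PBE0-D3(BJ)/def2-SVP.

That leaves the far end of the path, the energy of the product against the reactant, asked in the same order of names. The calculation arrives at a reaction energy that comes to -47.1 kcal/mol between the reactant and the product, each at its lowest located minimum, in electronic energy at B3LYP-D3(BJ)/def2-SVP in the gas phase. Next comes a reaction energy that comes to -50.0 kcal/mol between the reactant and the product, each at its lowest located minimum, in electronic energy at B3LYP/def2-SVP//B3LYP-D3(BJ)/def2-SVP in the gas phase. The last entry is a reaction energy that comes to -48.6 kcal/mol between the reactant and the product, each at its lowest located minimum, in electronic energy at PBE0-D3(BJ)/def2-SVP//B3LYP-D3(BJ)/def2-SVP in the gas phase.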